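Let us start with what is on the board: `Fc1cccc([N:6]=[N+:9]=[N-:4])c1.c1cc([C:5]#[CH:1])co1>>Fc1cccc(-[n:6]2[n:9][n:4][c:5](-c3ccoc3)[cH:1]2)c1`. N6 carries the benzene ring, and the fluorine on that ring sits meta to it. N9 stands in the middle of the azide chain, and N4 stands at its free end. C5 carries the furan ring, attached at that ring's third position, and C1 at the other end of the triple bond carries a hydrogen. We see N6-C1 and N4-C5 form as new bonds. The product holds a five-membered ring of three nitrogens and two carbons.

As drawn, from left to right, this step is a 1,3-dipolar cycloaddition of an azide to an alkyne.

We draw no catalyst, and the forecaster reasoned from that point. One would expect a cost in bending the azide and distorting the alkyne toward the new ring. The forecaster judged that neither partner would be strongly polarized toward the other. It reasoned that the fluorine would make the azide a somewhat better acceptor. It also reasoned that the furan ring would raise the donor orbital of the alkyne. It concluded that these groups should lower the barrier slightly from that of the unsubstituted pair. For the overall change, the forecaster reasoned that two pi bonds would be exchanged for two sigma bonds. It expected the stabilisation of the new ring to push the reaction energy toward the negative end.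

We fix our terms here: what follows is electronic energy at ωB97M-V/def2-TZVP on geometries from B3LYP-D3(BJ)/def2-SVP in the gas phase, with each barrier counted from the separated molecules, wherever nothing else is named. The calculation gives the step a 20.5 kcal/mol barrier above the separated molecules, in electronic energy at ωB97M-V/def2-TZVP//B3LYP-D3(BJ)/def2-SVP in the gas phase. On the height of this climb, the blind forecast of 22.0 kcal/mol for the barrier in electronic energy above the separated molecules at ωB97M-V/def2-TZVP//B3LYP-D3(BJ)/def2-SVP in the gas phase lies 1.5 kcal/mol over the calculated value and counts as a hit.

Now we walk through the kinds of energy. Next in line is a 21.0 kcal/mol barrier above the separated molecules, in electronic energy with zero-point energy at ωB97M-V/def2-TZVP//B3LYP-D3(BJ)/def2-SVP in the gas phase. Enthalpy brings a 20.9 kcal/mol barrier above the separated molecules, in enthalpy at ωB97M-V/def2-TZVP//B3LYP-D3(BJ)/def2-SVP in the gas phase. The free energy of activation is the free energy of the saddle point minus that of the separated molecules in their standard state. For this saddle point we write down a 32.6 kcal/mol barrier above the separated molecules, in free energy (harmonic, 1 atm) at ωB97M-V/def2-TZVP//B3LYP-D3(BJ)/def2-SVP in the gas phase. The low modes come next, with a 34.4 kcal/mol barrier above the separated molecules, in free energy (low modes after Grimme, 1 atm) at ωB97M-V/def2-TZVP//B3LYP-D3(BJ)/def2-SVP in the gas phase. The standard state gives us a 30.7 kcal/mol barrier above the separated molecules, in free energy (harmonic, 1 M) at ωB97M-V/def2-TZVP//B3LYP-D3(BJ)/def2-SVP in the gas phase. Both treatments at once leave us with a 32.5 kcal/mol barrier above the separated molecules, in free energy (low modes after Grimme, 1 M) at ωB97M-V/def2-TZVP//B3LYP-D3(BJ)/def2-SVP in the gas phase.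

We now keep the geometries and change the level: one set of structures, the saddle point and the minima on both sides as optimised at B3LYP-D3(BJ)/def2-SVP, gives a barrier in electronic energy above the separated molecules in the gas phase of 14.7 kcal/mol at B3LYP-D3(BJ)/def2-SVP, 20.7 kcal/mol at M06-2X/6-311+G(d,p), 17.7 kcal/mol at PBE0-D3(BJ)/def2-TZVP, 20.5 kcal/mol at ωB97X-D/6-311+G(d,p) and 20.5 kcal/mol at ωB97M-V/def2-TZVP. Against the geometry's own level, going from B3LYP-D3(BJ)/def2-SVP to M06-2X/6-311+G(d,p)//B3LYP-D3(BJ)/def2-SVP, in electronic energy in the gas phase, raises the barrier, counted from the separated molecules, by 6.0 kcal/mol. In the same way, going from B3LYP-D3(BJ)/def2-SVP to PBE0-D3(BJ)/def2-TZVP//B3LYP-D3(BJ)/def2-SVP, in electronic energy in the gas phase, raises the barrier, counted from the separated molecules, by 3.0 kcal/mol. And finally, going from B3LYP-D3(BJ)/def2-SVP to ωB97X-D/6-311+G(d,p)//B3LYP-D3(BJ)/def2-SVP, in electronic energy in the gas phase, raises the barrier, counted from the separated molecules, by 5.8 kcal/mol.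

Where does the step lead? The path ends with a -67.4 kcal/mol reaction energy between the minima at the two ends of the path, in electronic energy at ωB97M-V/def2-TZVP//B3LYP-D3(BJ)/def2-SVP in the gas phase. It also shows a -65.2 kcal/mol reaction energy between the minima at the two ends of the path, in electronic energy at B3LYP-D3(BJ)/def2-SVP in the gas phase. The step has a -71.5 kcal/mol reaction energy between the separate, relaxed molecules of the two sides, in electronic energy at ωB97M-V/def2-TZVP//B3LYP-D3(BJ)/def2-SVP in the gas phase. The blind forecast of -62.0 kcal/mol for the reaction energy in electronic energy between the separate, relaxed molecules of the two sides at ωB97M-V/def2-TZVP//B3LYP-D3(BJ)/def2-SVP in the gas phase lies 9.5 kcal/mol over the calculated value.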